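The reactant is an N-hydroxy imide: one nitrogen carries a hydroxyl group, an acetyl group and a formyl group. In the product the acetyl group sits on the former formyl oxygen, next to an oxime unit. The labelled reaction is `C[C:1](=O)[N:4](O)[CH:7]=[O:5]>>C[C:1](=O)[O:5]/[CH:7]=[N:4]\O`. One bond forms, C1-O5, and one bond breaks, N4-C1; the reacting atoms make a ring of four atoms at the transition state.

Atom by atom, the IAO charge, at B3LYP-D3(BJ)/def2-SVP, in e at the reactant end of the path, then at the transition state, then at the product end: C1 0.41, 0.48, 0.53; N4 0.01, -0.12, -0.07; C7 0.30, 0.18, 0.10; O5 -0.39, -0.57, -0.32. O5 is the oxygen of the formyl group, doubly bonded to C7 in the reactant as drawn and bridging the two carbons in the product; at the transition state O5 is more negative than at the reactant end of the path, by 0.18 e, and than at the product end, by 0.25 e.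

Once more in the order reactant end of the path, transition state, product end, the bonds that change have these Wiberg orders (IAO basis, at B3LYP-D3(BJ)/def2-SVP): C1-O5 0.03, 0.19, 1.09; N4-C1 1.12, 0.12, 0.02; N4-C7 1.10, 1.35, 1.87; C7-O5 1.83, 1.23, 0.93. N4-C1 is the amide link between the hydroxyl-bearing nitrogen and the acetyl carbon, while C1-O5 is the ester link of the product, and of the bonds that form or break, N4-C1, which breaks, has come furthest at the transition state, 90% of its change in bond order, and C1-O5, which forms, least, 15%. A synchronicity of 1 would mean that the bonds that form or break (C1-O5 and N4-C1) have all gone through the same share of their change in bond order at the transition state; it is 0.29, and the bonds that only change their order are not counted in it. In the mode that belongs to the single imaginary frequency of 401i cm-1 at the transition state, C1-O5 has the largest share of the stretching of the two forming and breaking bonds: 83%. Added up over the changing bonds that end at one atom, the Wiberg orders at the reactant end of the path, at the transition state and at the product end come to: O5 (C1-O5 and C7-O5): 1.86, 1.42, 2.02, lowest at the transition state. Lowest at the transition state, by 0.10 or more against both ends, in 95, neither lowest nor highest by that much in 5, highest in 0: that is how the sum of the orders of an atom's changing bonds stands in every 100 labelled atoms, in the steps computed for this set as this one was, that have two or more such bonds and are more negative at the transition state than at either end of the path; O5 is among the 95 with the lowest sum at the transition state. For this migration of the acetyl group from nitrogen to oxygen the calculation gives a 65.2 kcal/mol barrier in electronic energy above the minimum at the reactant end of the path at ωB97M-V/def2-TZVP//B3LYP-D3(BJ)/def2-SVP in the gas phase.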